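A: The forecaster could see the structures and which bonds change, and it saw no number of the calculation.

B: Show me the step.

A: As drawn: `N1N=C(c2cnns2)/C(C1=O)=C/c1c2[c:4]([Cl:2])cccc2n(C)c1.c1[c:5]([O-:8])ccc(F)c1>>O=C1NN=C(c2cnns2)/C1=C/c1cn(c2ccc[c:4](c12)[O:8][c:5]1ccc(cc1)F)C.[Cl-:2]`. The step is an attack of an anion on an aromatic carbon that bears a halogen.

B: Which atoms matter?

A: In the substrate, C4 bears Cl2. In the 4-fluorophenoxide, O8 is bonded to C5 and bears the negative charge. C4-O8 forms and C4-Cl2 breaks, and chloride leaves.

B: What did the forecaster make of the substrate?

A: The forecaster judged the ring at C4 to be weakly activated. It thought the ring nitrogen would donate electron density into that ring. The forecaster reasoned that the accepting unit on the five-membered ring should help mainly through induction.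

B: And the attacking anion?

A: The forecaster judged the 4-fluorophenoxide to be a delocalised anion and no aggressive nucleophile. It expected ion-dipole contacts to stabilise the reactant pair and to raise the barrier.

B: What look did it give the transition state?

A: The forecaster reasoned that weak activation should leave C4-O8 largely formed there. It expected C4-Cl2 to be stretched, since chloride should depart readily once C4 had become tetrahedral.

B: Now the calculation. What stands behind its numbers?

A: Behind both geometries and energies stands the neural network potential OrbMol v2. Gas-phase electronic energy is meant, counted from the complex of both partners, where nothing else is named. The barrier is that of one initial conformer.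

B: What is the barrier?

A: The computation shows a 23.6 kcal/mol barrier. The blind guess of 28.0 kcal/mol for the barrier lies 4.4 kcal/mol over the calculated value.

B: And the energy of the whole step?

A: Next comes a reaction energy of -15.8 kcal/mol, from the first minimum to the last, where the products stay together as one complex.

B: Now the saddle point itself.

A: GFN2-xTB yielded charges and Wiberg bond orders. The saddle point carries a bond order of 0.46 for C4-O8 at the saddle and a bond order of 0.88 for C4-Cl2. On the phenoxide side stands a bond order of 1.20 for C5-O8.

B: What about the charge on the two partners?

A: The 4-fluorophenoxide has given up charge at the transition state, and the substrate has taken up charge at the transition state.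

B: What are the lengths of the bond to oxygen?

A: The optimised structures have a C4-O8 length of 1.38 Å at the product end, beside C4-O8 measuring 1.80 Å at the saddle point. The forecast of 1.82 Å for C4-O8 is 0.02 Å longer than the calculated value.

B: And the bond to chlorine?

A: Here the structures have a C4-Cl2 separation of 1.75 Å in the path's first minimum, beside C4-Cl2 at 1.81 Å in the transition structure. The guess of 2.12 Å for C4-Cl2 is 0.31 Å longer than the calculated value. The potential was fitted to ωB97M-V in def2-TZVPD. To match DFT on like steps, the energy of the saddle point was lowered by three tenths of a kcal/mol.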